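`Fc1ccc([C@@H:8]2[CH2:7][CH:5]=[N:3]2)cc1>>Fc1ccc(/[CH:8]=[N:3]/[CH:5]=[CH2:7])cc1`

`N#Cc1cccc([C@H:8]2[CH2:7][CH:5]=[N:3]2)c1>>N#Cc1cccc(/[CH:8]=[N:3]/[CH:5]=[CH2:7])c1`

The pair shown is made of two reactions of a single class: from left to right as drawn, a four-electron ring opening of a 1-azetine each time.

The 4-fluorophenyl member and the 3-cyanophenyl member have the same four reacting atoms, N3, C5, C7 and C8, with one molecule on the left-hand side and one on the right-hand side of each. On the left-hand side these atoms make up a four-membered ring, with a double bond between N3 and C5 and a methylene carbon at C7. On the right-hand side the ring is open: the four atoms form a chain running C8, N3, C5, C7, with a terminal methylene at C7. C7-C8 breaks, and no pair of atoms that stands apart on the left-hand side is bonded on the right-hand side. Of the three ring bonds that remain, N3-C8 rises to a double bond, C5-N3 drops to a single bond and C5-C7 rises to a double bond. The one group that differs is the aryl group on C8: 4-fluorophenyl in the 4-fluorophenyl member, 3-cyanophenyl in the 3-cyanophenyl member. On both sides it sits directly on C8, an end of the broken bond. The fluorine stands on the benzene ring para to the carbon bonded to C8, the cyano group meta to that carbon.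

Reaction energies are ranked with their signs, the more negative being the lower, and not ranked at 1.0 kcal/mol or less apart; the four reaction energies are electronic energies, computed at B3LYP-D3(BJ)/def2-SVP; right-hand side less left-hand side, taken between the reactant and the product, each at its lowest located minimum: that is either member's reaction energy; in the solvent model no structure is relaxed again: reactants and products stand as optimised in the gas phase.

For the reaction energy in the gas phase the calculation returns -16.2 kcal/mol for the 4-fluorophenyl member and -15.1 kcal/mol for the 3-cyanophenyl member, so that the 4-fluorophenyl member lies 1.1 kcal/mol lower.

Taken in a conductor-like polarizable continuum model of acetonitrile, the reaction energy is -15.3 kcal/mol in the 4-fluorophenyl member's case and -14.1 kcal/mol in the 3-cyanophenyl member's; the 4-fluorophenyl member's reaction energy is the lower of the two, by 1.2 kcal/mol.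

On paper, the 3-cyanophenyl member's reaction forwards and the 4-fluorophenyl member's backwards add up to an exchange, whose energy is the 3-cyanophenyl member's reaction energy less the 4-fluorophenyl member's.

Between the gas phase and the conductor-like model of acetonitrile the shifts in reaction energy are +0.9 kcal/mol for the 4-fluorophenyl member, +1.0 kcal/mol for the 3-cyanophenyl member; that takes the difference from +1.1 kcal/mol to +1.2 kcal/mol: a change of 0.1 kcal/mol.

From 264 reactions of this class 313 pairs were formed and counted: this change of medium shifts a reaction energy by 0.9 kcal/mol and the difference within a pair by 0.4 kcal/mol, median sizes; in eight pairs out of ten the difference changes by at most 0.8 kcal/mol; 232 pairs can be ranked in the gas phase, and in the conductor-like model of acetonitrile the ranking is unchanged in 218, reversed in none and lost, as too close, in 14; this pair was itself counted.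

Looking ahead to the next pair of this class, take the difference in the conductor-like model of acetonitrile to be its value in the gas phase: within 0.8 kcal/mol of that value eight times out of ten; of the 232 ranked pairs the ranking survives in 218; the 0.4 kcal/mol of a difference compares with 0.9 kcal/mol for a reaction energy on its own: at least double; whether the continuum model is right in itself, these counts do not say.

Carried over unchanged, this pair's difference would be off by 0.1 kcal/mol, within the 0.8 kcal/mol allowed; the 4-fluorophenyl member stays the lower member, in the gas phase and in the conductor-like model of acetonitrile.

How often such an estimate holds was counted on some computed cases of the class; for further cases it may hold less often.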